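`CCC/[C:4](=[N:8]\C)[O:9][c:3]1ccccc1`

Student: When people quote the barrier of this step, which number do they mean?

Tutor: Let us start with the drawing and take the atoms one at a time. C4 carries a propyl chain, a double bond to N8 and a single bond to O9. N8 carries a methyl group. O9 is joined to the phenyl ring through the ring carbon C3. The whole step reads `CCC/[C:4](=[N:8]\C)[O:9][c:3]1ccccc1>>CCC[C:4]([N:8](C)[c:3]1ccccc1)=[O:9]`.

The step drawn here, read from left to right, is a Chapman rearrangement.

Reading the two sides against each other, the phenyl ring moves from O9 to N8. The C3-N8 bond forms and the C3-O9 bond breaks. O9-C4 rises to a double bond, and C4-N8 drops to a single bond.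

Before any number, think about what someone with only these structures might say. The forecaster pictured N8 attacking C3 on the phenyl ring. The forecaster reasoned that the ring had no electron-withdrawing group to stabilize the negative charge building on it. It expected the angles at C3 and C4 to be badly compressed. The forecaster concluded that these features should push the barrier up. The forecaster judged that the amide product should be the more stable side for its strong carbon-oxygen double bond.

Now your question needs a number, and a number needs a convention. Energies are given in electronic energy at ωB97M-V/def2-TZVP//B3LYP-D3(BJ)/def2-SVP in the gas phase, unless something else is named, and a barrier is counted from the reactant at its lowest located minimum. Our starting figure for the step is a barrier in electronic energy above the reactant at its lowest located minimum at ωB97M-V/def2-TZVP//B3LYP-D3(BJ)/def2-SVP in the gas phase that comes to 41.1 kcal/mol. On the height of the climb, the blind forecast of 43.0 kcal/mol for the barrier in electronic energy above the reactant at its lowest located minimum at ωB97M-V/def2-TZVP//B3LYP-D3(BJ)/def2-SVP in the gas phase lies 1.9 kcal/mol over the calculated value and counts as a hit.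

Now keep the saddle point and change only the kind of energy, one move at a time. The first move gives a barrier in electronic energy with zero-point energy above the reactant at its lowest located minimum at ωB97M-V/def2-TZVP//B3LYP-D3(BJ)/def2-SVP in the gas phase that comes to 39.3 kcal/mol. The enthalpy of activation is the heat content of the saddle point minus that of the reactant, with zero-point and thermal motion included. For this step it stands as a barrier in enthalpy above the reactant at its lowest located minimum at ωB97M-V/def2-TZVP//B3LYP-D3(BJ)/def2-SVP in the gas phase that comes to 39.3 kcal/mol. The free energy appears as a barrier in free energy (harmonic, 1 atm) above the reactant at its lowest located minimum at ωB97M-V/def2-TZVP//B3LYP-D3(BJ)/def2-SVP in the gas phase that comes to 39.4 kcal/mol. Its companion for the soft vibrations is a barrier in free energy (low modes after Grimme, 1 atm) above the reactant at its lowest located minimum at ωB97M-V/def2-TZVP//B3LYP-D3(BJ)/def2-SVP in the gas phase that comes to 39.2 kcal/mol. The standard state is the last choice, and it gives a barrier in free energy (harmonic, 1 M) above the reactant at its lowest located minimum at ωB97M-V/def2-TZVP//B3LYP-D3(BJ)/def2-SVP in the gas phase that comes to 39.4 kcal/mol and a barrier in free energy (low modes after Grimme, 1 M) above the reactant at its lowest located minimum at ωB97M-V/def2-TZVP//B3LYP-D3(BJ)/def2-SVP in the gas phase that comes to 39.2 kcal/mol.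

Each of these moves has its counterpart on the level that produced the geometries. Going from electronic energy to electronic energy with zero-point energy at B3LYP-D3(BJ)/def2-SVP in the gas phase lowers the barrier, counted from the reactant at its lowest located minimum, by 1.8 kcal/mol, and going from electronic energy to enthalpy at B3LYP-D3(BJ)/def2-SVP in the gas phase lowers the barrier, counted from the reactant at its lowest located minimum, by 1.8 kcal/mol. Going from electronic energy to free energy (harmonic, 1 atm) at B3LYP-D3(BJ)/def2-SVP in the gas phase lowers the barrier, counted from the reactant at its lowest located minimum, by 1.7 kcal/mol, and going from electronic energy to free energy (low modes after Grimme, 1 atm) at B3LYP-D3(BJ)/def2-SVP in the gas phase lowers the barrier, counted from the reactant at its lowest located minimum, by 1.9 kcal/mol.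

The second thing you can vary is the method, with the atoms left where they are. Keeping the structures of the saddle point and of the minima on both sides as B3LYP-D3(BJ)/def2-SVP gave them, the barrier in electronic energy above the reactant at its lowest located minimum in the gas phase is 40.9 kcal/mol at B3LYP-D3(BJ)/def2-SVP, 40.3 kcal/mol at B3LYP-D3(BJ)/def2-TZVP, 43.8 kcal/mol at M06-2X/6-311+G(d,p), 38.6 kcal/mol at PBE0-D3(BJ)/def2-TZVP and 41.1 kcal/mol at ωB97M-V/def2-TZVP. Taken one by one, set against B3LYP-D3(BJ)/def2-SVP, M06-2X/6-311+G(d,p)//B3LYP-D3(BJ)/def2-SVP raises the barrier, counted from the reactant at its lowest located minimum, by 2.9 kcal/mol, both in electronic energy in the gas phase. In the same way, set against B3LYP-D3(BJ)/def2-SVP, PBE0-D3(BJ)/def2-TZVP//B3LYP-D3(BJ)/def2-SVP lowers the barrier, counted from the reactant at its lowest located minimum, by 2.3 kcal/mol, both in electronic energy in the gas phase. The basis set step reads like this: set against B3LYP-D3(BJ)/def2-SVP, B3LYP-D3(BJ)/def2-TZVP//B3LYP-D3(BJ)/def2-SVP moves the barrier, counted from the reactant at its lowest located minimum, by 0.6 kcal/mol, which counts as about the same, both in electronic energy in the gas phase.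

That leaves the place where the step leads. The path ends with a reaction energy in electronic energy between the minima at the two ends of the path at ωB97M-V/def2-TZVP//B3LYP-D3(BJ)/def2-SVP in the gas phase that comes to -17.8 kcal/mol. The geometry's own level reports a reaction energy in electronic energy between the minima at the two ends of the path at B3LYP-D3(BJ)/def2-SVP in the gas phase that comes to -19.2 kcal/mol. Its partner figure is a reaction energy in electronic energy between the separate, relaxed molecules of the two sides at ωB97M-V/def2-TZVP//B3LYP-D3(BJ)/def2-SVP in the gas phase that comes to -20.6 kcal/mol. The blind forecast of -19.0 kcal/mol for the reaction energy in electronic energy between the separate, relaxed molecules of the two sides at ωB97M-V/def2-TZVP//B3LYP-D3(BJ)/def2-SVP in the gas phase lies 1.6 kcal/mol over the calculated value and counts as a hit.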